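Two new bonds are at stake in `C1CC1[N+:8](=[CH2:4])[O-:2].C1C[CH:5]=[CH:9]1>>C1CC1[N:8]1[CH2:4][C@@H:9]2CC[C@@H:5]2[O:2]1`: C4-C9 forms and O2-C5 forms. As drawn, no bond is severed outright, but C4-N8 drops to a single bond and C9-C5 drops to a single bond. The atoms C4, N8 and O2 belong to `C1CC1[N+:8](=[CH2:4])[O-:2]`, in which N8 carries a three-membered carbon ring and a formal positive charge, while O2 carries a formal negative charge. The partner is `C1C[CH:5]=[CH:9]1`, a four-membered ring. Its double bond joins C5 and C9. With C4 joined to C9 and O2 joined to C5, a new ring closes that holds N8, C4, C9, C5 and O2, and it shares C9 and C5 with the four-membered ring.

The choice of bonds is therefore the same on both paths discussed here: each forms C4-C9 and O2-C5. The paths part by name. Path 1 is endo: the rest of the alkene's ring, the ring that holds C9 and C5, points to the side of N8. Path 2 is exo: that ring points away from N8. Path 1 ends at `C1CC1N1C[C@H]2CC[C@H]2O1` and path 2 ends at `C1CC1N1C[C@@H]2CC[C@@H]2O1`. These are mirror images, and the hand drawn is arbitrary: each path gives both enantiomers equally.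

Three questions stay open. How long are the two forming bonds at each transition state? How high does each barrier stand? And in what respects do the two transition states differ?

On both paths the reacting atoms form a ring of five atoms at the transition state. Take path 2, the exo case. In the calculation, the optimised structure has C4-C9 at 2.15 Å and O2-C5 at 2.18 Å at the transition state of path 2. Turning to path 1, the endo case, the corresponding structure has C4-C9 at 2.09 Å and O2-C5 at 2.22 Å at the transition state of path 1.

How far have these bonds come? For this question, by bond order is meant the Wiberg bond order in the IAO basis, at B3LYP-D3(BJ)/def2-SVP. Placed along the reaction path, the transition state is early in both paths.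

Now the energies. The level is ωB97M-V/def2-TZVP//B3LYP-D3(BJ)/def2-SVP in the gas phase, the energies are given in electronic energy and a barrier is counted from the separated molecules, unless something else is named. Setting the two paths side by side, from path 1 to path 2 the barrier in electronic energy above the separated molecules at ωB97M-V/def2-TZVP//B3LYP-D3(BJ)/def2-SVP in the gas phase goes down by 3.3 kcal/mol, from 14.8 kcal/mol to 11.5 kcal/mol. On that comparison, path 2 is favoured over path 1, of the paths computed.

Where, then, do the two transition states differ? The two new bonds can be taken one at a time. For the new carbon-carbon bond, C4-C9 at the transition state of path 1, 2.09 Å, is shorter than that bond at the transition state of path 2, 2.15 Å. For the new carbon-oxygen bond, O2-C5 at the transition state of path 2, 2.18 Å, is shorter than that bond at the transition state of path 1, 2.22 Å.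

Do the two paths also differ in how much of each bond's change has taken place? The two paths are about the same in the share of its change in bond order that C4-C9 has made and the share of its change in bond order that O2-C5 has made, all at the transition state.

How do the two products compare in energy? The reaction energy in electronic energy between the separate, relaxed molecules of the two sides at ωB97M-V/def2-TZVP//B3LYP-D3(BJ)/def2-SVP in the gas phase on path 1, -43.7 kcal/mol, and that on path 2, -43.7 kcal/mol, are about the same.

One comparison remains, to be read beside the gap already given: the barrier in electronic energy above the separated molecules at B3LYP-D3(BJ)/def2-SVP in the gas phase on path 2, 6.4 kcal/mol, is lower than that on path 1, 9.0 kcal/mol.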